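`COC(=O)[C:4](C)=[N+:5]=[N-:6].FC(F)(F)[C:2]#[CH:9]>>COC(=O)[C@:4]1(C)[N:5]=[N:6][CH:9]=[C:2]1C(F)(F)F`

`CC[C:4](C)=[N+:5]=[N-:6].FC(F)(F)[C:2]#[CH:9]>>CC[C@@:4]1(C)[N:5]=[N:6][CH:9]=[C:2]1C(F)(F)F`

As drawn, from left to right, either reaction is a 1,3-dipolar cycloaddition of a diazo compound to an alkyne.

One swap separates the two structures: the group on C4 is methoxycarbonyl in the methoxycarbonyl member and ethyl in the ethyl member. Everything else in the two drawings is identical. One partner in each reaction is the diazo compound: C4 is the diazo carbon, which also carries a methyl group, N5 is the central nitrogen with the formal plus charge, and N6 is the terminal nitrogen with the formal minus charge. The other partner, the same molecule in both reactions, is a terminal alkyne: C9 carries the hydrogen and C2 carries the trifluoromethyl group. Two bonds form, C4-C2 and N6-C9, and no bond breaks as drawn. C4-N5 drops to a single bond, and C2-C9 goes from a triple to a double bond. Note for later: the changed group sits directly on C4, a reacting atom that gains a bond. The product of each member is a ring of five atoms, C4, N5, N6, C9 and C2, with double bonds between N5 and N6 and between C9 and C2. C4 ends with four single bonds: to N5, to C2, to the methyl group and to the changed group.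

The level B3LYP-D3(BJ)/def2-SVP and the gas phase hold for every barrier here; which barrier is the lower is said only for gaps over 1.0 kcal/mol; the two barriers have one kind of zero: the separated molecules; the geometries come from B3LYP-D3(BJ)/def2-SVP for both kinds of energy, the harmonic frequencies from the same level; a zero-point-corrected energy holds the electronic energy and the zero-point energy of the harmonic vibrations. The methoxycarbonyl member comes to a barrier of 8.8 kcal/mol in electronic energy, the ethyl member to one of 2.2 kcal/mol: the ethyl member has the lower one, by 6.6 kcal/mol. In the zero-point-corrected energy the barrier is 9.6 kcal/mol for the methoxycarbonyl member and 3.3 kcal/mol for the ethyl member, a gap of 6.3 kcal/mol with the ethyl member as the lower. Between electronic energy and the zero-point-corrected energy the two barriers move by +0.8 kcal/mol (the methoxycarbonyl member) and +1.1 kcal/mol (the ethyl member); the ethyl member's barrier less the methoxycarbonyl member's makes a gap of -6.6 kcal/mol before the change and of -6.3 kcal/mol after, a move of 0.3 kcal/mol. Across 327 counted pairs of 313 reactions in this class, the sizes of the moves have these medians: 1.1 kcal/mol for a barrier, 0.2 kcal/mol for a gap; for eight of ten gaps the move is 0.3 kcal/mol or less; the order that is called in electronic energy, in 226 pairs, stands in the zero-point-corrected energy in 219, is turned round in none and is too close to call in 7; this pair is among those counted. Turning to a further pair of the class, the gap in electronic energy stands for the gap in the zero-point-corrected energy, give or take 0.3 kcal/mol in eight cases of ten; a single barrier is another matter: its median move, 1.1 kcal/mol, is at least twice the gap's, 0.2 kcal/mol; how true the harmonic treatment is lies outside these numbers. Worked on this pair: a move of 0.3 kcal/mol, within the 0.3 kcal/mol that eight of ten keep; the pair's order holds: the ethyl member has the lower barrier in electronic energy and in the zero-point-corrected energy.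

How often such an estimate holds was counted on some computed cases of the class; for further cases it may hold less often.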